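`C[N:9](C)CC1CCC1.[CH3:1][F:3]`

N9 carries two methyl groups and a cyclobutylmethyl group, and it bears no hydrogen. The cyclobutylmethyl group ends in a ring of four carbons, joined through one methylene carbon. C1 is a methyl carbon with three hydrogens, and F3 is its fourth substituent.

As drawn, the reaction is `C[N:9](C)CC1CCC1.[CH3:1][F:3]>>C[N+:9](C)(CC1CCC1)[CH3:1].[F-:3]`. N9-C1 forms and C1-F3 breaks. F3 leaves as fluoride, and N9 carries a positive formal charge on the product side. As drawn, from left to right, this step is a Menshutkin reaction (an amine with an alkyl halide).

The forecaster pictured N9 attacking C1 from the side opposite F3. The forecaster reasoned that the new bond and the old bond would change through a single transition state with no intermediate, so the path should run in one stage. The forecaster judged fluoride a poor leaving group. It argued that neutral partners giving an ion pair would shift the transition state toward the product side, so that it should be late. The forecaster expected C1-F3 to stretch first, with N9 drawing in to bonding distance only once that bond was well extended. It reasoned that the barrier would reflect the strong bond being broken and the passage from neutral partners to ions.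

For all that comes now, energies are given in electronic energy at B3LYP-D3(BJ)/ma-def2-SVP (with p functions on hydrogen) in a conductor-like polarizable continuum model of acetonitrile, unless something else is named, and a barrier is counted from the complex of the two partners; the geometries were optimised in that medium too. Likewise, bond orders are Wiberg bond orders in the IAO basis.

The atoms to watch along the path are N9, C1 and F3. 4% into the stretch of the path in which the bonds change, the electronic energy at B3LYP-D3(BJ)/ma-def2-SVP (with p functions on hydrogen) in a conductor-like polarizable continuum model of acetonitrile stands at 5.0 kcal/mol above the complex of the two partners; N9-C1 is 2.42 Å long (bond order 0.08), C1-F3 is 1.45 Å long (0.78).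

Where does the transition state lie? The transition state lies at 43% of the stretch of the path in which the bonds change.

How high is that saddle point? The computed figure is a barrier of 20.6 kcal/mol in electronic energy above the complex of the two partners at ωB97M-V/def2-TZVP//B3LYP-D3(BJ)/ma-def2-SVP (with p functions on hydrogen) in a conductor-like polarizable continuum model of acetonitrile. Beside it stands a barrier of 15.5 kcal/mol in electronic energy above the complex of the two partners at B3LYP-D3(BJ)/ma-def2-SVP (with p functions on hydrogen) in a conductor-like polarizable continuum model of acetonitrile. The blind forecast of 27.0 kcal/mol for the barrier in electronic energy above the complex of the two partners at B3LYP-D3(BJ)/ma-def2-SVP (with p functions on hydrogen) in a conductor-like polarizable continuum model of acetonitrile came out 11.5 kcal/mol too high.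

How far have the two bonds gone at the saddle point? The blind forecast that the transition state would be late does not hold: the two forming and breaking bonds have made 46% of their change in bond order at the transition state, on average: by that measure (under 40% early, over 60% late) it is central; where it lies on the way, in per cent of the stretch, is another measure.

Concerning the sequence of C1-F3 and N9-C1, the blind forecast that C1-F3 would change before N9-C1 along the path stays open: the calculation does not settle it.

For the profile as a whole, the forecast that the path would run in one stage holds: the path has a single stage.

Then the same three atoms, N9, C1 and F3, come back into view. 49% into the stretch of the path in which the bonds change, the electronic energy at B3LYP-D3(BJ)/ma-def2-SVP (with p functions on hydrogen) in a conductor-like polarizable continuum model of acetonitrile stands at 15.1 kcal/mol above the complex of the two partners; N9-C1 is 2.00 Å long (bond order 0.47), C1-F3 is 1.87 Å long (0.36).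

At 49% of that stretch the path is not yet at its end: the energy there lies 26.6 kcal/mol above the minimum at the product end of the path. The calculation gives a reaction energy in electronic energy between the minima at the two ends of the path at B3LYP-D3(BJ)/ma-def2-SVP (with p functions on hydrogen) in a conductor-like polarizable continuum model of acetonitrile that comes to -11.5 kcal/mol.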